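`COc1ccc([N+:3]([BH3-:9])=[CH2:5])cc1>>COc1ccc([N:3]([BH2:9])[CH3:5])cc1`

`Clc1ccc([N+:3]([BH3-:9])=[CH2:5])cc1>>Clc1ccc([N:3]([BH2:9])[CH3:5])cc1`

As drawn, from left to right, either reaction is a hydride shift from boron to carbon in the Lewis adduct of a borane and an imine.

Both reactions, the 4-methoxyphenyl member and the 4-chlorophenyl member, share one reacting core. In each reactant N3 carries three groups: an aryl ring, a boron atom B9 bearing three hydrogens, and a methylene end C5. N3 is joined to B9 by a single bond and to C5 by a double bond; it holds a formal positive charge, and B9 holds a formal negative charge. One of the hydrogens on boron, H9, is the atom that shifts. In the same step, H9-C5 forms, B9-H9 breaks, and C5-N3 drops to a single bond. The one change from member to member lies in the aryl group on N3, the atom between C5 and B9. Neither the bond that forms nor the bond that breaks touches this ring. Its substituent, a methoxy group in the 4-methoxyphenyl member and a chlorine atom in the 4-chlorophenyl member, stands on the ring carbon opposite the one attached to N3, further off from the reacting atoms. In each product N3 is formally neutral and bears the ring, a methyl group made up of C5 and the former H9, and B9, which keeps two hydrogens.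

All barriers here are electronic energies in the gas phase; at 1.0 kcal/mol or less a gap counts as too close to call; for either member a barrier is the height above the reactant at its lowest located minimum; the energies at both levels rest on the geometries optimised at B3LYP-D3(BJ)/def2-SVP.

At B3LYP-D3(BJ)/def2-SVP one finds a barrier of 28.0 kcal/mol for the 4-methoxyphenyl member and of 26.6 kcal/mol for the 4-chlorophenyl member; the gap is 1.4 kcal/mol, and the lower barrier is the 4-chlorophenyl member's.

The 4-methoxyphenyl member's barrier stands at 27.5 kcal/mol and the 4-chlorophenyl member's at 26.6 kcal/mol at ωB97M-V/def2-TZVP: the two lie 0.9 kcal/mol apart, too close to call.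

The change from B3LYP-D3(BJ)/def2-SVP to ωB97M-V/def2-TZVP moves the 4-methoxyphenyl member's barrier by -0.5 kcal/mol and the 4-chlorophenyl member's by 0.0 kcal/mol; with its sign, as the 4-chlorophenyl member's barrier less the 4-methoxyphenyl member's, the gap reads -1.4 kcal/mol and then -0.9 kcal/mol: a move of 0.5 kcal/mol.

Taking the counted pairs of the class together, 130 pairs of 95 reactions, the same change of level moves a barrier by 0.7 kcal/mol in the median and a pair's gap by 0.8 kcal/mol, sizes without sign; eight of ten gaps move by 1.5 kcal/mol or less; 83 of the pairs have a gap that is called at B3LYP-D3(BJ)/def2-SVP: at ωB97M-V/def2-TZVP the order is kept in 69 of these, turned round in none and too close to call in 14; the count takes in this pair too.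

With a further pair of the class in view, the gap at ωB97M-V/def2-TZVP is usually found within 1.5 kcal/mol of the gap at B3LYP-D3(BJ)/def2-SVP; the barriers themselves move no further in this class: 0.7 kcal/mol in the median against 0.8 kcal/mol; how true either level is lies outside these numbers.

This pair's own move of the gap, 0.5 kcal/mol, lies within the 1.5 kcal/mol that covers eight cases of ten; the pair's order, called at B3LYP-D3(BJ)/def2-SVP, comes too close to call at ωB97M-V/def2-TZVP.

How often such an estimate holds was counted on some computed cases of the class; for further cases it may hold less often.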